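In `C=[C:4]1N[C@H:6]([OH:9])[C@:5]1(C)O>>C=[C:4]1N[C@@H:6]1[C:5](C)(O)[OH:9]`, C6-C4 forms, C5-O9 forms, C5-C4 breaks and C6-O9 breaks. Sorted by what happens to the bonds, this step stands with steps that start from one molecule, from two public data sets, recomputed at one level, in which likewise a carbon-carbon bond forms, a carbon-oxygen bond forms, a carbon-carbon bond breaks and a carbon-oxygen bond breaks. Of a structure only the changing bonds, and which of them have an atom in common, decide on membership; 10 non-hydrogen atoms is the largest member's size.

The reactant is a neutral four-membered ring of one nitrogen and three carbons. C4 carries an exocyclic methylene group and is bonded to C5 and to the ring nitrogen, which bears one hydrogen. C5 is a quaternary ring carbon with a methyl group and a hydroxyl group. C6, the other ring neighbour of the nitrogen, bears one hydrogen and the hydroxyl oxygen O9, and it is bonded to C5. C5 and C6 are both drawn as stereocentres. The four changing bonds share their atoms pairwise: C4 is common to C6-C4 and C5-C4, O9 to C5-O9 and C6-O9, C5 to C5-O9 and C5-C4, and C6 to C6-C4 and C6-O9. At the saddle point the reacting atoms C4, C5, O9 and C6 make a ring of four atoms. The product's C5, drawn with no configuration, bears a methyl group and two hydroxyl groups, one of them O9. C6 now bears C5 outside a new three-membered ring of C4, the nitrogen and C6.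

Both barriers count from the minimum at the reactant end of the path, at B3LYP-D3(BJ)/def2-SVP in the gas phase, with geometries and harmonic frequencies of that level; in this class one molecule passes through the saddle point. The energy that vibrations keep at absolute zero, the zero-point energy, differs between starting point and saddle point: that difference is added to the electronic barrier. A correction of -3.3 kcal/mol leads from this step's barrier of 95.8 kcal/mol in electronic energy to 92.5 kcal/mol with zero-point energy. Four in five of 92 counted steps of the class show a correction from -5.2 kcal/mol to -3.1 kcal/mol, median -4.3 kcal/mol; this step's correction lies inside that range. To estimate a further step of this class, take 4.3 kcal/mol off its electronic barrier and expect to be within 1.2 kcal/mol, as for at least four in five counted steps. Here: 95.8 kcal/mol less 4.3 kcal/mol leaves 91.5 kcal/mol, against 92.5 kcal/mol computed: 1.0 kcal/mol apart, inside the margin.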